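At the reactant end of the path, before any bond has started to change, there is one neutral molecule on the page, and the reaction as drawn runs `c1ccc(-[n:6]2[n:3][n:4][c:9](-c3ncco3)[n:8]2)cc1>>c1ccc([N-:6][N+:8]#[C:9]c2ncco2)cc1.[N:3]#[N:4]`.

As drawn, from left to right, this step is a loss of dinitrogen from a 2,5-disubstituted tetrazole to a nitrile imine.

Look at the reactant on its own, with its labels: `c1ccc(-[n:6]2[n:3][n:4][c:9](-c3ncco3)[n:8]2)cc1`. Its central ring has five atoms, four nitrogens and one carbon. Going round that ring, N6 is bonded to N3, N3 to N4, N4 to C9, C9 to N8, and N8 back to N6. None of these five atoms carries a hydrogen. N6 carries a phenyl group, so the phenyl group stands on one end of the N6-N3 bond, with N8 as the other ring neighbour of N6. C9 carries an oxazole ring, joined through the carbon that stands between the oxygen and the nitrogen of the oxazole. That puts the oxazole on one end of the C9-N4 bond, with N8 as the other ring neighbour of C9. N3 and N4 carry no group at all: each has two ring neighbours and nothing else.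

Now read across the arrow. Two bonds break, C9-N4 and N6-N3. These two bonds sit on opposite sides of the ring, and N3 and N4 lie between them, so cutting both releases N3 and N4 as a pair that is still joined. That pair is the small product, dinitrogen, `[N:3]#[N:4]`, and N3-N4 is drawn there as a triple bond.

The other three ring atoms stay in one piece and form an open chain: `c1ccc([N-:6][N+:8]#[C:9]c2ncco2)cc1`. N8 stands in the middle of this chain, still attached to N6 on one side and to C9 on the other. C9-N8 is drawn in this product as a triple bond. The drawing places a formal negative charge on N6 and a formal positive charge on N8, so this product is neutral overall. The phenyl group is still on N6, at the negative end of the chain. The oxazole ring is still on C9, at the carbon end of the chain, and it keeps its five ring atoms as drawn.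

A bond's progress is the share made of its change in Wiberg bond order from end to end of the path; the energies, electronic, in the gas phase, at B3LYP-D3(BJ)/def2-SVP, count from the minimum at the reactant end of the path. 38.6 kcal/mol up to the saddle point, +18.2 kcal/mol from end to end of the path. At the saddle point C9-N4 measures 1.78 Å (bond order 0.52) and N6-N3 measures 2.27 Å (bond order 0.26). 70%: so far, on the mean, the two breaking bonds have come at the saddle point; over 256 steps of the class, computed alike, the median is 68%, and the middle eight tenths run from 67% to 70%: this step lies at the upper edge of that span, within a point of its end. Of these steps the half with a reaction energy of +19.1 kcal/mol or under has its saddle points at a median of 68%, the other half at 68%: within a point of each other: in this class the two halves do not part; this step is of the less uphill half. Three classes, computed alike and ordered by their median reaction energies, each with that median and, behind it, the median of how far the bonds have come at its saddle points: 88 steps of the kind an allylboration of an aldehyde: -35.9 kcal/mol, 38%; 216 steps of the kind a four-electron ring opening of a 2H-oxete: -27.6 kcal/mol, 48%; this step's own class, 256 steps: +19.1 kcal/mol, 68%. Within 2 points of the median of this step's class: there lie eight of ten or more of its steps, and so much a next step of the class has to allow for.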